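`[CH:2]#[N+:6][O-:8].O=C(C1CC1)[CH:3]=[CH2:1]`

Let us draw the ring on the board, going round it atom by atom: C1, C2, N6, O8, C3 and back to C1. These five reacting atoms form the ring at the transition state, and the ketone carbonyl group there is s-cis to the reacting C1-C3 double bond. Three of them come from `[CH:2]#[N+:6][O-:8]`, where C2 carries a hydrogen, N6 the formal positive charge and O8 the formal negative one. The other two come from `O=C(C1CC1)[CH:3]=[CH2:1]`, the vinyl ketone: C1 is the methylene end, and C3 is the carbon that bears the carbonyl group with its cyclopropyl ring. The product we write as `O=C(C1CC1)[C@@H:3]1[O:8][N:6]=[CH:2][CH2:1]1`.

Now we mark the bonds. C2-C1 forms, and O8-C3 forms; these are the two new bonds that close the ring. Inside the partners, C1-C3 drops to a single bond, and the triple bond drawn for C2-N6 is a double bond in the product. In the product C3 is a stereocentre with the acyl group on it, next to the ring oxygen.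

What do we want to know? How high is the barrier? Do the two new bonds change in one motion, or one and then the other? And where do the atoms stand at each end of the path?

We need two conventions on the board before we put up any number. For the energies, the level is B3LYP-D3(BJ)/def2-SVP in the gas phase and the energies are given in electronic energy, unless something else is named; a barrier is counted from the complex of the two partners. For the bonding, by bond order is meant the Wiberg bond order in the IAO basis, by charge the IAO charge.

We begin at the reactant end and look at the two gaps that have to close, carbon to carbon and oxygen to carbon. In the calculation, at 1% of the stretch of the path in which the bonds change the electronic energy at B3LYP-D3(BJ)/def2-SVP in the gas phase is 5.9 kcal/mol above the complex of the two partners, with C2-C1 at 2.58 Å (bond order 0.07), O8-C3 at 2.68 Å (0.04).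

Next we ask for the top of the climb. The computed profile has a barrier in electronic energy above the complex of the two partners at B3LYP-D3(BJ)/def2-SVP in the gas phase that comes to 11.1 kcal/mol. On the same geometries we also get a barrier in electronic energy above the complex of the two partners at ωB97M-V/def2-TZVP//B3LYP-D3(BJ)/def2-SVP in the gas phase that comes to 14.7 kcal/mol.

Now we walk on, past the top and toward the product side, and we keep our eyes on the same two distances. What does each of the two contacts look like there, and where is the energy relative to our zero? Here at 73% of the stretch of the path in which the bonds change the electronic energy at B3LYP-D3(BJ)/def2-SVP in the gas phase is 13.4 kcal/mol below the complex of the two partners, with C2-C1 at 1.55 Å (bond order 0.93), O8-C3 at 2.02 Å (0.59).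

That leaves the question of sequence for the two new bonds, and it is settled by following their bond orders over the whole stretch: along the path C2-C1 changes before O8-C3.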